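`C/[CH:8]=[C:9](O)\[CH:6]=[CH:7]/N`

Question: what does replacing the methyl group on C7 by an amino group do to the ring closure of a hydroxy-substituted diene, in its barrier and at its transition state?

Begin with the structures as drawn. The amino member is `C/[CH:8]=[C:9](O)\[CH:6]=[CH:7]/N>>C[CH:8]1[CH:7](N)[CH:6]=[C:9]1O`, and the methyl member is `C/[CH:7]=[CH:6]\[C:9](O)=[CH:8]/C>>C[CH:7]1[CH:6]=[C:9](O)[CH:8]1C`. In both reactants four carbon atoms stand in a chain, C8, C9, C6 and C7. C9 bears the hydroxy group and C8 bears a methyl group. The new bond C7-C8 forms between the two terminal carbons, and the product is a four-membered ring. The one group that varies sits on C7, which is itself an atom that gains a bond. In the drawn structures C9-C8 drops to a single bond, C9-C6 rises to a double bond, and C6-C7 drops to a single bond.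

From the structures alone, the forecaster reasoned that the nitrogen lone pair of the amino reactant would be conjugated through C7 and C6 into the diene. It expected this conjugation to be absent in the product, where C7 would be a saturated ring carbon. The forecaster thought that much of this stabilisation would be given up at the transition state. It reasoned that the methyl reactant would have nothing of that kind to forfeit. The forecaster therefore expected the methyl member to have the lower barrier, with a moderate gap between the two.

For the energies, energies are given in electronic energy at B3LYP-D3/TZVP in the gas phase, unless something else is named, and a barrier is counted from the reactant as the data set optimised it on its own. The energies are the RGD1 data set's own, at B3LYP-D3/TZVP; the set assigned each saddle point to its reaction with a trained classifier and reports no path followed from any of them at a DFT level; bond orders and charges are ours, at B3LYP-D3(BJ)/def2-SVP on the data set's geometries. On which member lies below the other: the blind forecast that the methyl member would have the lower barrier holds: the barrier in electronic energy at B3LYP-D3/TZVP in the gas phase (above the reactant as the data set optimised it on its own) for the amino member, 55.6 kcal/mol, is higher than that for the methyl member, 50.7 kcal/mol. The difference follows from the two values: the barrier in electronic energy at B3LYP-D3/TZVP in the gas phase (above the reactant as the data set optimised it on its own) of the amino member lies 4.9 kcal/mol above that of the methyl member. As to the size of that gap, the blind forecast of 4.0 kcal/mol for the gap by which the methyl member would lie below the other, both barriers taken in electronic energy at B3LYP-D3/TZVP in the gas phase (above the reactant as the data set optimised it on its own), came out 0.9 kcal/mol too small, which counts as a hit.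

Now the two transition states, beginning with the bond that carries the varied group at one of its atoms. In the optimised saddle points, C7-C8 at the transition state of the amino member, 2.32 Å, is longer than C8-C7 at the transition state of the methyl member, 2.24 Å. On where each saddle point stands between the two sides, the transition state is central in both members. For the product side of the step, the calculation finds that the reaction energy in electronic energy at B3LYP-D3/TZVP in the gas phase (between the molecules of the two sides, each as the data set optimised it on its own) for the amino member, 17.8 kcal/mol, is higher than that for the methyl member, 8.8 kcal/mol.

The charges on the two atoms of the new bond come next, and here bond orders are Wiberg bond orders in the IAO basis and charges are IAO charges, at B3LYP-D3(BJ)/def2-SVP on the data set's geometries. At the carbon that bears the varied group, the charge on C7 at the transition state of the methyl member, -0.06 e, is more negative than that at the transition state of the amino member, 0.05 e. At the other atom of the new bond, the one with the methyl group in both members, the charge on C8 at the transition state of the methyl member, -0.18 e, is more positive than that at the transition state of the amino member, -0.27 e. Does the charge on C8 go along with the barrier in this pair?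

In this pair the lower barrier in electronic energy at B3LYP-D3/TZVP in the gas phase goes with the less negative charge on C8 at the transition state.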